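`C[C:8](=O)[N:6](C)/[C:1](C)=[N:4]/C1CCC1`

C8-N4 has to form and C8-N6 has to break in the reaction as drawn: `C[C:8](=O)[N:6](C)/[C:1](C)=[N:4]/C1CCC1>>C[C:8](=O)[N:4](C1CCC1)/[C:1](C)=[N:6]/C`. The step drawn here, read from left to right, is a 1,3-shift of an acyl group between the two nitrogens of an amidine. In the reactant, the central carbon of the amidine is C1, with the two nitrogens N4 and N6 as its neighbours. C1 carries a methyl group, a double bond to N4 and a single bond to N6. N4 bears a cyclobutyl group, a four-membered carbon ring joined to N4 through one of its ring carbons. N6 has three single bonds: to C1, to a methyl group and to C8. C8 is the carbonyl carbon of an acetyl group and bears a doubly bonded oxygen and a methyl group. Neither nitrogen carries a hydrogen, and no atom in the drawn structures carries a formal charge. The reacting atoms form a chain: N4 stands three bonds from C8, through C1 and N6. Four bonds change in the step. C8-N4 forms and C8-N6 breaks. N6-C1 rises to a double bond, and C1-N4 drops to a single bond. The carbonyl group on C8, the methyl group on C1 and the cyclobutyl ring appear unchanged on the far side of the arrow. In the product, the acetyl group stands on N4, which now bears C8, C1 and the cyclobutyl group through three single bonds, while N6 now bears its methyl group and a double bond to C1. Both barriers count from the reactant at its lowest located minimum, at B3LYP-D3(BJ)/def2-SVP, with geometries and harmonic frequencies of that level, as an ideal gas at 298.15 K and 1 atm; in this class one molecule passes through the saddle point. A Gibbs free energy of activation adds to the electronic barrier the changes in zero-point energy, thermal enthalpy and, times minus the temperature, entropy. In electronic energy 30.2 kcal/mol, in free energy 28.7 kcal/mol: this reaction's correction comes to -1.5 kcal/mol. Four in five of 59 counted reactions of the class show a correction from -2.1 kcal/mol to -0.5 kcal/mol, median -1.3 kcal/mol; here it lies inside that range. Among these reactions a correction of -1.3 kcal/mol brought the electronic barrier to the one in free energy, within a margin of 0.8 kcal/mol, in at least four cases in five. 30.2 kcal/mol less 1.3 kcal/mol leaves 28.9 kcal/mol; computed: 28.7 kcal/mol; the gap, 0.2 kcal/mol, lies inside the margin.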